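The reactant `N#Cc1ccc([S@:8](=O)[O:7][CH2:4][C:2]#[CH:6])cc1` is a sulfinate ester: S8 carries an aryl ring with a cyano group para to sulfur, one doubly bonded oxygen and O7, and O7 is bonded to the methylene carbon C4 of a propargyl group, whose chain runs through C2 to the terminal alkyne carbon C6, which holds one hydrogen. The product `N#Cc1ccc([S@@:8](=O)([CH:6]=[C:2]=[CH2:4])=[O:7])cc1` is an allenyl sulfone: S8 bears two doubly bonded oxygens, O7 among them, and an allene chain attached through C6, with C2 at its centre and C4 as its methylene end. The step drawn here, read from left to right, is a [2,3] rearrangement of a propargyl sulfinate to an allenyl sulfone. The new bond on the product side is C6-S8, which joins the alkyne terminus of the reactant to sulfur. The bond gone from the reactant is C4-O7, and O7 is then attached to S8 alone. O7-S8 rises to a double bond. C2-C4, drawn single in the reactant, rises to a double bond. C6-C2 is drawn triple in the reactant and double in the product. In the reactant S8 has three neighbours; in the product it has four. S8, O7, C4, C2 and C6 form a ring of five atoms at the transition state. Reaction energies are differences between the reactant and the product, each at its lowest located minimum; the comparison is of electronic energies in the gas phase; the geometries come from B3LYP-D3(BJ)/def2-SVP and stay the same at both levels. From B3LYP-D3(BJ)/def2-SVP to B3LYP-D3(BJ)/def2-TZVP this step's reaction energy goes from -1.5 kcal/mol to -15.8 kcal/mol; the shift is -14.3 kcal/mol. Over 78 counted steps of this class, the median shift is -14.3 kcal/mol and eight of ten fall between -15.3 kcal/mol and -13.1 kcal/mol; among those counted, this step lies inside that span. Given a further step of the class, take 14.3 kcal/mol off the value at B3LYP-D3(BJ)/def2-SVP, and the result estimates its reaction energy at B3LYP-D3(BJ)/def2-TZVP, with a margin of 1.2 kcal/mol, as far as that span reaches from the median; what the margin covers is the shift's spread among the counted steps, not the error of either level. On this step -1.5 kcal/mol less 14.3 kcal/mol gives -15.8 kcal/mol, which is the value computed at B3LYP-D3(BJ)/def2-TZVP to the tenth.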